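A: Start with what is drawn. The reactant is `CC(=O)C(C)(N)CC(C)C`, with labels `CC(N)(C[CH:9](C)[CH3:3])[C:2](C)=[O:1]`. The carbonyl carbon C2 carries a methyl group and the oxygen O1, and it is bonded to a quaternary carbon that bears a methyl group and the amino group. From that quaternary carbon a methylene group runs on to C9.

B: And C9 itself?

A: C9 carries the hydrogen H9 and two methyl groups. One of those is C3, and H3 is one of its hydrogens. The product is `C=C(C)CC(C)(N)C(C)O`.

B: Then name the bonds.

A: C2-H9 forms and O1-H3 forms. C9-H9 breaks and C3-H3 breaks. C9-C3 rises to a double bond. C2-O1 drops to a single bond. At the transition state the reacting atoms form a ring of six atoms.

B: What would someone say who had only these drawings?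

A: The forecaster reasoned that the tether between C2 and C9 would keep the two hydrogens from both being well aligned at once. It thought that breaking two bonds from carbon to hydrogen in a plain alkyl arm would be very costly, so it expected a very high barrier. The forecaster judged that ketone plus alkane should lie below alkene plus alcohol, and it expected a late transition state on that ground.

B: Any view on the sequence?

A: The forecaster argued that C3-H3 should weaken before O1-H3 is established, because carbon would let the hydrogen go reluctantly and oxygen would bind it only at short range. It still expected a smooth path in one stage.

B: Then walk the path. Conventions, please.

A: On energies, what follows is electronic energy at B3LYP-D3(BJ)/def2-SVP in the gas phase wherever nothing else is named, with each barrier counted from the minimum at the reactant end of the path. On the bonds, charges are IAO charges and bond orders are Wiberg bond orders in the IAO basis.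

B: Where do the two hydrogens stand near the start of the stretch?

A: Look at H9 between C9 and C2 and at H3 between C3 and O1: 27% into the stretch of the path in which the bonds change, the electronic energy at B3LYP-D3(BJ)/def2-SVP in the gas phase stands at 33.9 kcal/mol above the minimum at the reactant end of the path; C2-H9 is 1.66 Å long (bond order 0.12), O1-H3 is 1.69 Å long (0.07), C9-H9 is 1.13 Å long (0.80), C3-H3 is 1.10 Å long (0.87).

B: How high does the top come out?

A: The path's own top is a barrier of 57.2 kcal/mol in electronic energy above the minimum at the reactant end of the path at B3LYP-D3(BJ)/def2-SVP in the gas phase. On the same geometries the second level yields a barrier of 62.7 kcal/mol in electronic energy above the minimum at the reactant end of the path at ωB97M-V/def2-TZVP//B3LYP-D3(BJ)/def2-SVP in the gas phase.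

B: Against the number put forward from the drawings?

A: The blind forecast of 65.0 kcal/mol for the barrier in electronic energy above the minimum at the reactant end of the path at B3LYP-D3(BJ)/def2-SVP in the gas phase came out 7.8 kcal/mol too high.

B: Where on the stretch does the top lie?

A: In the calculation, the transition state comes at 56% of the stretch of the path in which the bonds change. On its character, the blind forecast that the transition state would be late does not hold: judged by how far the bond changes have come, the transition state is central.

B: How are the four bonds to hydrogen spread along the stretch?

A: For H9, C9-H9 reaches half of its change at 48% of the stretch of the path in which the bonds change, and C2-H9 reaches half of its change at 49% of that stretch. For H3, C3-H3 reaches half of its change at 58% of that stretch, and O1-H3 reaches half of its change at 59% of that stretch.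

B: What of the sequence within the transfer of H3?

A: As to that pair, the blind forecast that C3-H3 would change before O1-H3 along the path stays open: the calculation does not settle it.

B: Is there any break in the profile?

A: Regarding its shape, the forecast that the path would run in one stage holds: the path has a single stage.

B: Then finish at the product end. What do the alcohol's two bonds to hydrogen look like there?

A: With the same four distances in view, 97% into the stretch of the path in which the bonds change, the electronic energy at B3LYP-D3(BJ)/def2-SVP in the gas phase stands at 31.3 kcal/mol above the minimum at the reactant end of the path; C2-H9 is 1.11 Å long (bond order 0.89), O1-H3 is 0.98 Å long (0.78), C9-H9 is 1.93 Å long (0.04), C3-H3 is 1.82 Å long (0.08).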